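What can I read off this step from its structures alone, group by group?

Start with the groups at the reacting atoms, in the step as drawn: `C/[N+:7]([CH2-:3])=[CH:1]/c1ccc(F)cc1.Br[C:5]#[CH:6]>>C[N:7]1[CH2:3][CH:6]=[C:5](Br)[C@H:1]1c1ccc(F)cc1`. As drawn, from left to right, this step is a 1,3-dipolar cycloaddition of an azomethine ylide to an alkyne.

The ylide `[CH2-:3]/[N+:7](C)=[CH:1]\c1ccc(F)cc1` has a central nitrogen, N7, with a formal positive charge and a methyl group. N7 has a double bond to C1, which carries one hydrogen and a phenyl ring with fluorine para to C1. The other neighbour of N7 among the reacting atoms is C3, a methylene end with a formal negative charge. The alkyne `[CH:6]#[C:5]Br` has two reacting carbons joined by a triple bond: C5 carries the bromine, and C6 carries one hydrogen. On the product side stands one neutral molecule, `C[N:7]1[CH2:3][CH:6]=[C:5](Br)[C@H:1]1c1ccc(F)cc1`, with a ring of five atoms holding N7, C3, C6, C5 and C1. Two bonds form: C1-C5 and C3-C6. C1-N7 drops to a single bond. C5-C6, a triple bond in the alkyne, is a double bond in the product. C1 is drawn as a stereocentre, with its hydrogen, its aryl ring, N7 and C5 as four different substituents.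

All energies are electronic energies in the gas phase; a reaction energy is the difference between the separate, relaxed molecules of the two sides; one set of geometries, optimised at B3LYP-D3(BJ)/def2-SVP, serves both levels. The reaction energy of this step is -89.3 kcal/mol at B3LYP-D3(BJ)/def2-SVP, -93.6 kcal/mol at ωB97M-V/def2-TZVP, a shift of -4.3 kcal/mol. In this class, with 482 steps counted, the median shift is -3.8 kcal/mol and eight of ten fall between -5.5 kcal/mol and -1.4 kcal/mol; among those counted, this step lies inside that span. On a further step of the class, the class's rule gives its reaction energy at ωB97M-V/def2-TZVP as the one at B3LYP-D3(BJ)/def2-SVP less 3.8 kcal/mol; the margin is 2.4 kcal/mol (how far the span above reaches from its median); such a margin covers the move from one level to the other and says nothing of the error left at the second. This step by the rule: -89.3 kcal/mol less 3.8 kcal/mol comes to -93.1 kcal/mol; the calculation at ωB97M-V/def2-TZVP has -93.6 kcal/mol; 0.5 kcal/mol apart, inside the margin.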